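I start at the reactant end of the path, with every bond as drawn on the left. The step is `Clc1ccc(C(c2ccc(Cl)cc2)[S@H+:3][SiH2-:7])cc1>>Clc1ccc(C(c2ccc(Cl)cc2)[S:3][SiH3:7])cc1`. I read the left side atom by atom. S3 carries a formal plus charge. It has three partners: H3, Si7 and a carbon. That carbon bears its own hydrogen and two benzene rings. Each ring carries one chlorine, para to that carbon. Si7 carries a formal minus charge and two hydrogens. So the left side holds two opposite formal charges on neighbouring atoms.

Now the right side. Both formal charges are gone. S3 has two partners, the carbon and Si7. Si7 holds three hydrogens. The rings and the chlorines are drawn alike on both sides, and I set them aside. S3 and Si7 are joined on both sides of the arrow. That leaves one moving atom, H3, and two drawn changes. Si7-H3 forms. S3-H3 breaks. H3 is the atom I track from here on.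

The step drawn here, read from left to right, is a shift of a hydrogen from sulfur to silicon in the Lewis adduct of a silylene with a single thiol molecule, the second half of the insertion into the S-H bond, computed in the gas phase.

I now fix what the numbers mean. Energies are given in electronic energy at B3LYP-D3(BJ)/def2-SVP in the gas phase and a barrier is counted from the minimum at the reactant end of the path, unless something else is named. By bond order is meant the Wiberg bond order in the IAO basis, by charge the IAO charge.

My eyes go to H3 and its two neighbours, Si7 and S3. Once 10% of the stretch of the path in which the bonds change lies behind, the electronic energy at B3LYP-D3(BJ)/def2-SVP in the gas phase has come to 10.8 kcal/mol above the minimum at the reactant end of the path; Si7-H3 measures 2.21 Å (bond order 0.09), S3-H3 measures 1.37 Å (0.88).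

Where does the transition state lie? The transition state lies at 57% of the stretch of the path in which the bonds change.

How high is it? The calculation gives a 14.2 kcal/mol barrier in electronic energy above the minimum at the reactant end of the path at B3LYP-D3(BJ)/def2-SVP in the gas phase. Beside it stands a 17.9 kcal/mol barrier in electronic energy above the minimum at the reactant end of the path at ωB97M-V/def2-TZVP//B3LYP-D3(BJ)/def2-SVP in the gas phase.

How far have the two changing bonds come at that saddle point? The two forming and breaking bonds have made 54% of their change in bond order at the transition state, on average: by that measure (under 40% early, over 60% late) it is central; where it lies on the way, in per cent of the stretch, is another measure.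

I take that as settled and move on. H3 is still my atom, and I now read it from the Si7 side, with S3 as its other neighbour. Once 78% of the stretch of the path in which the bonds change lies behind, the electronic energy at B3LYP-D3(BJ)/def2-SVP in the gas phase has come to 12.0 kcal/mol above the minimum at the reactant end of the path; Si7-H3 measures 1.55 Å (bond order 0.74), S3-H3 measures 1.81 Å (0.23). I note that the point at 78% of that stretch is not the path's end: its energy stands 57.2 kcal/mol above the minimum at the product end of the path. The step has a reaction energy that comes to -45.2 kcal/mol in electronic energy between the minima at the two ends of the path at B3LYP-D3(BJ)/def2-SVP in the gas phase.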